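In `C/[N:2]=[N+:5](\C)[N-:6]C(=O)C(F)(F)F.CC[C:9]#[CH:4]>>CC[C:9]1=[CH:4][N:2](C)[N:5](C)[N:6]1C(=O)C(F)(F)F`, a methyl group sits on N2, another methyl group sits on N5, the trifluoroacetyl group sits on N6, an ethyl group sits on C9, and a hydrogen sits on C4. As drawn, from left to right, this step is a 1,3-dipolar cycloaddition of an azimine to an alkyne.

What is each molecule? The azimine is an open chain of three nitrogen atoms, N2, N5 and N6, with N5 in the middle. N2 is doubly bonded to N5, N5 carries the formal positive charge, and N6 carries the formal negative charge. The carbonyl carbon of the trifluoroacetyl group is bonded directly to N6, and the carbon beside it bears the three fluorine atoms. The alkyne is terminal: a triple bond joins C4 and C9, C4 is the end of the carbon chain, and C9 is bonded to the ethyl group.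

Which atom of the azimine meets which atom of the alkyne? The two ends of the nitrogen chain are N2 and N6. N2 meets C4, the carbon that bears the hydrogen, and N6 meets C9, the carbon that bears the ethyl group. Two bonds form: N2-C4 and N6-C9.

What becomes of the multiple bonds? N2-N5 drops to a single bond, and C4-C9 drops from a triple to a double bond.

What is new in the product? It has a five-membered ring of three nitrogen atoms and two carbon atoms, drawn with no formal charge, and every ring atom still bears its original group.

How high is the barrier of this step?

Gas phase, electronic energies, barriers from the separated molecules; the geometries come from B3LYP-D3(BJ)/def2-SVP. The barrier of this step: 5.4 kcal/mol at B3LYP-D3(BJ)/def2-SVP; 11.4 kcal/mol at B3LYP-D3(BJ)/def2-TZVP; the move, +6.0 kcal/mol. For that change the class's median is +5.2 kcal/mol over 255 steps computed alike; eight of ten lie between +3.7 kcal/mol and +6.3 kcal/mol; this step lies inside that span. In eight of ten or more of these steps the class's median, added to the barrier at B3LYP-D3(BJ)/def2-SVP, gave the barrier at B3LYP-D3(BJ)/def2-TZVP to within 1.5 kcal/mol: on a next step of the class computed alike allow for that much. Tried on this step: 10.6 kcal/mol expected, 11.4 kcal/mol found at B3LYP-D3(BJ)/def2-TZVP: off by 0.8 kcal/mol, inside the allowance.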